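`C[C@@:2]1(c2ccoc2)[CH2:3][O:9][C:5]1=O`

The bonds to be made and broken lie among C2, C3, O9 and C5 in `C[C@@:2]1(c2ccoc2)[CH2:3][O:9][C:5]1=O>>C[C:2](c1ccoc1)=[C:5]=O.[CH2:3]=[O:9]`. The step drawn here, read from left to right, is a [2+2] cycloreversion of a beta-lactone to a ketene and a carbonyl compound. The reactant `C[C@@:2]1(c2ccoc2)[CH2:3][O:9][C:5]1=O` is a four-membered lactone, a ring of three carbons and one oxygen. Read round the ring, C2 is bonded to C3, C3 to O9, O9 to C5, and C5 back to C2. C2 is a quaternary carbon and the one stereocentre of the molecule; beyond its two ring bonds it bears a methyl group and a furan ring, joined through a ring carbon that is not adjacent to the furan oxygen. C3 is a methylene carbon with two hydrogens and no other substituent. O9 is the ring oxygen of the ester group. C5 is the carbonyl carbon of that group and carries an exocyclic oxygen by a double bond. The molecule is neutral, and no atom is drawn with a formal charge. The bonds C2-C3 and O9-C5 stand opposite each other in the ring and share no atom, and both break. C2-C5 rises to a double bond, and C3-O9 rises to a double bond. The ring opens into two separate molecules. The methyl group, the furan ring and the exocyclic oxygen take no part in the bonds that change: each stays on the atom that bears it. The fragment with C2 and C5 is the ketene `C[C:2](=[C:5]=O)c1ccoc1`: C5 now bears two double bonds, one to C2 and one to its oxygen, and C2, with its methyl group and furan ring, is no longer a stereocentre. The fragment with C3 and O9 is formaldehyde `[CH2:3]=[O:9]`, in which C3 keeps its two hydrogens. B3LYP-D3(BJ)/def2-SVP for energies, geometries and harmonic frequencies alike, an ideal gas at 298.15 K and 1 atm; in this class one molecule passes through the saddle point, and barriers count from the reactant at its lowest located minimum. Added here are the changes in zero-point energy and thermal enthalpy and the entropy term, which is minus the temperature times the change in entropy. 57.5 kcal/mol in electronic energy, 53.1 kcal/mol in free energy: a correction of -4.4 kcal/mol. One molecule keeps its translation and nearly all its rotation: the entropy term alone comes to -1.3 kcal/mol. 166 reactions counted for the class: a median correction of -3.4 kcal/mol, four in five between -4.2 kcal/mol and -2.7 kcal/mol; here it lies under that range. For a further reaction of the class: its electronic barrier less 3.4 kcal/mol, margin 0.8 kcal/mol: enough in at least four of five counted reactions. For this reaction the median correction gives 54.1 kcal/mol, the computed barrier 53.1 kcal/mol: a gap of 1.0 kcal/mol, outside the margin.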